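Bonds to make and break, by label, in `CO[C@@H:1]1[C:2](=O)[CH:7]=[C:5]1OC(F)(F)F>>CO/[CH:1]=[C:5](\OC(F)(F)F)[CH:7]=[C:2]=O`: C2-C1 breaks, and no bond forms between atoms that were apart.

The step drawn here, read from left to right, is an electrocyclic ring opening of a cyclobutenone to a vinylketene.

The reactant is a four-membered ring of carbons, running C1, C2, C7, C5 and closing back on C1. C2 is the ring's carbonyl carbon and holds its oxygen by a double bond. C1 is the one saturated ring carbon: it bears a methoxy group and one hydrogen, and it is a stereocentre, drawn with a defined configuration. C7 bears one hydrogen and is joined to C5 by the ring's carbon-carbon double bond. C5 bears a trifluoromethoxy group. The methoxy group, the trifluoromethoxy group and the carbonyl oxygen all stay on the carbons that carry them.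

Now the changes, bond by bond. C2-C1 breaks, and that opens the ring. C7-C5 drops to a single bond. C5-C1 rises to a double bond. C2-C7 rises to a double bond.

The product is an open chain with no ring in it. New is the double bond C5-C1, with the methoxy group and a hydrogen on C1 and the trifluoromethoxy group on C5; as drawn, these two oxygen groups stand on the same side of that double bond, and C1 is no longer a stereocentre. Also new is the double bond C2-C7, and C2 now bears two double bonds, one to C7 and one to its oxygen.

Counted from the reactant at its lowest located minimum: electronic energies, gas phase, geometries from B3LYP-D3(BJ)/def2-SVP throughout.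

Between B3LYP-D3(BJ)/def2-SVP and B3LYP-D3(BJ)/def2-TZVP this step's barrier moves by -0.4 kcal/mol: from 19.3 kcal/mol to 18.9 kcal/mol.

Among the 578 steps of its class computed alike the median move is -1.3 kcal/mol; between -2.1 kcal/mol and -0.7 kcal/mol lie eight of ten: this step lies over the upper end of that span.

In eight of ten or more of these steps the class's median, added to the barrier at B3LYP-D3(BJ)/def2-SVP, gave the barrier at B3LYP-D3(BJ)/def2-TZVP to within 0.8 kcal/mol: on a next step of the class computed alike allow for that much.

Held against this step: the sum, 18.0 kcal/mol, lies 0.9 kcal/mol from the barrier at B3LYP-D3(BJ)/def2-TZVP, 18.9 kcal/mol: outside the allowance.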